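The methylsulfonyl member: `CS(=O)(=O)[N:8]=[N+:9]=[N-:4].Brc1ccc([C:5]#[CH:1])cc1>>CS(=O)(=O)[n:8]1[n:9][n:4][cH:1][c:5]1-c1ccc(Br)cc1`. The methyl member: `C[N:8]=[N+:9]=[N-:4].Brc1ccc([C:5]#[CH:1])cc1>>C[n:8]1[n:9][n:4][cH:1][c:5]1-c1ccc(Br)cc1`. As drawn, from left to right, either reaction is a 1,3-dipolar cycloaddition of an azide to an alkyne.

In the methylsulfonyl member and the methyl member alike, the alkyne is the same molecule: a terminal alkyne whose C1 carries hydrogen and whose C5 carries a phenyl ring with bromine at the para position. The azide unit is also common to both, a chain of three nitrogens, N8, N9 and N4, with a formal positive charge on the central N9 and a formal negative charge on the terminal N4. Two bonds form, N8-C5 and N4-C1, and no bond breaks as drawn. N8 thus joins the carbon that bears the aryl ring, and N4 joins the carbon that bears hydrogen. The triple bond C5-C1 of the alkyne and the azide bonds N8-N9 and N9-N4 remain as bonds of the new ring. One group is changed, and it stands on N8, an atom that gains a bond: in the methylsulfonyl member N8 is bonded to the sulfur of a methylsulfonyl group, which has two oxygens on that sulfur, and in the methyl member N8 is bonded to the carbon of a methyl group. Each product is a neutral triazole, a ring of five atoms in the order N8, N9, N4, C1, C5, with the changed group on N8 and the bromophenyl ring on C5.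

Both members' barriers are counted from the separated molecules; both levels use one set of geometries, optimised at B3LYP-D3(BJ)/def2-SVP; which barrier is the lower is said only for gaps over 1.0 kcal/mol; all barriers here are electronic energies in the gas phase. At B3LYP-D3(BJ)/def2-SVP the calculation gives 12.3 kcal/mol for the methylsulfonyl member and 13.3 kcal/mol for the methyl member: the two lie 1.0 kcal/mol apart, too close to call. At ωB97M-V/def2-TZVP, the methylsulfonyl member has a barrier of 20.3 kcal/mol and the methyl member one of 19.0 kcal/mol: the two lie 1.3 kcal/mol apart, and the methyl member has the lower barrier. The methylsulfonyl member's barrier moves by +8.0 kcal/mol from B3LYP-D3(BJ)/def2-SVP to ωB97M-V/def2-TZVP, the methyl member's by +5.7 kcal/mol; with its sign, as the methyl member's barrier less the methylsulfonyl member's, the gap reads +1.0 kcal/mol and then -1.3 kcal/mol: a move of 2.3 kcal/mol. Across 420 counted pairs of 327 reactions in this class, the median size of a barrier's move is 6.0 kcal/mol, that of a gap's move 0.4 kcal/mol; 0.7 kcal/mol or less is the move of eight gaps in ten; 226 of the pairs have a gap that is called at B3LYP-D3(BJ)/def2-SVP: at ωB97M-V/def2-TZVP the order is kept in 192 of these, turned round in 1 and too close to call in 33; this pair is one of those counted. When a further pair of the class is taken up, the gap at B3LYP-D3(BJ)/def2-SVP stands for the gap at ωB97M-V/def2-TZVP, give or take 0.7 kcal/mol in eight cases of ten; a barrier by itself moves by 6.0 kcal/mol in the median, at least twice as far as a gap (0.4 kcal/mol); the 0.7 kcal/mol comes from the spread of the gaps' moves and says nothing of the error of either level. For this pair the gap's move is 2.3 kcal/mol: beyond the 0.7 kcal/mol that covers eight cases of ten; at B3LYP-D3(BJ)/def2-SVP the two are too close to call; at ωB97M-V/def2-TZVP the methyl member has the lower barrier.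

How often such an estimate holds was counted on some computed cases of the class; for further cases it may hold less often.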